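In `COC(OC)/[CH:3]=[CH:5]\[CH:9]=[CH:1]/[CH:2]=[C:8]=O>>COC(OC)[C@@H:3]1[CH:5]=[CH:9][CH:1]=[CH:2][C:8]1=O`, C8-C3 is the one bond that forms, and none is drawn as breaking. The step drawn here, read from left to right, is a six-electron ring closure of a dienylketene to a cyclohexa-2,4-dienone. The remaining change lies in the double bonds of the chain. C5-C3 drops to a single bond, C1-C9 drops to a single bond and C8-C2 drops to a single bond, while C9-C5 rises to a double bond and C2-C1 rises to a double bond. C8 is the ketene carbon that carries the oxygen, and in the product it is the ring carbonyl carbon. C3, at the other end of the chain, carries one hydrogen and the dimethoxymethyl group, and in `COC(OC)[C@@H]1C=CC=CC1=O` it is a stereocentre with four single bonds. The product has a six-membered ring. Three questions are open. How long is the new bond at the saddle point, and how far have the bonds of the chain changed there? Does charge shift at the two ends of the new bond? How high is the climb, and where does the step end?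

Charges are IAO charges and bond orders are Wiberg bond orders in the IAO basis, at B3LYP-D3(BJ)/def2-SVP. The optimised saddle point has C8-C3 at 2.24 Å at the transition state and a C8-C3 bond order of 0.28. The closed ring has C8-C3 at 1.53 Å at the product end of the path. C8-C3 stands at 29% of its change in bond order at the transition state. The saddle point is early. The drawn double bonds of the chain show a C5-C3 bond order of 1.53 at the transition state, a C1-C9 bond order of 1.54 and a C8-C2 bond order of 1.45. The drawn single bonds between them show a C9-C5 bond order of 1.27 and a C2-C1 bond order of 1.28. Along the path the bonds change in one stage. Charge at the ketene end runs from C8 with a charge of 0.46 e at the reactant end of the path to C8 with a charge of 0.40 e at the transition state. At the other end of the new bond it runs from C3 with a charge of -0.15 e at the reactant end of the path to C3 with a charge of -0.21 e at the transition state.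

The height of the saddle point comes next. Barriers are counted from the reactant at its lowest located minimum; unless something else is named they are given in electronic energy, in the gas phase, at ωB97M-V/def2-TZVP//B3LYP-D3(BJ)/def2-SVP. The calculation gives an 18.3 kcal/mol barrier in electronic energy above the reactant at its lowest located minimum at ωB97M-V/def2-TZVP//B3LYP-D3(BJ)/def2-SVP in the gas phase. What does a continuum medium do to this climb? Going from the gas phase to a conductor-like polarizable continuum model of acetonitrile at B3LYP-D3(BJ)/def2-SVP, in electronic energy, raises the barrier, counted from the reactant at its lowest located minimum, by 1.4 kcal/mol. For the second medium, going from the gas phase to a conductor-like polarizable continuum model of toluene at B3LYP-D3(BJ)/def2-SVP, in electronic energy, moves the barrier, counted from the reactant at its lowest located minimum, by 0.8 kcal/mol, which counts as about the same. At the far side of the saddle point, the ring closure arrives at a reaction energy of -28.0 kcal/mol in electronic energy between the separate, relaxed molecules of the two sides at ωB97M-V/def2-TZVP//B3LYP-D3(BJ)/def2-SVP in the gas phase.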